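`C1C[N+:4]([O-:2])=[CH:5]C1.C[N:1]=[CH2:8]`

Two bonds have to be made here, C5-C8 and O2-N1, in the step `C1C[N+:4]([O-:2])=[CH:5]C1.C[N:1]=[CH2:8]>>C[N:1]1[O:2][N:4]2CCC[C@H:5]2[CH2:8]1`. Alongside them, C5-N4 drops to a single bond and C8-N1 drops to a single bond.

Let us read the left side at the board. In `C1C[N+:4]([O-:2])=[CH:5]C1` a five-membered ring holds N4 and C5, joined by the drawn double bond, and three methylene carbons complete the ring. N4 carries a formal positive charge, and O2, bonded to N4, carries a formal negative charge. The partner `C[N:1]=[CH2:8]` is an open chain: N1 bears the methyl group and is double-bonded to C8, a methylene end. Now the right side. In `C[N:1]1[O:2][N:4]2CCC[C@H:5]2[CH2:8]1` O2 is joined to N1, N1 to C8 and C8 to C5, and the atoms N1, O2, N4, C5 and C8 make a new five-membered ring. That new ring shares C5-N4 with the old ring, and the formal charges on N4 and O2 are gone.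

The step drawn here, read from left to right, is a 1,3-dipolar cycloaddition of a nitrone to an imine. This way round is computed here as a rival to the other one; whether partners of these two kinds take it in an experiment is not said here.

The path we follow is the endo one, with the five reacting atoms in a ring at the transition state. Energies are given in electronic energy at B3LYP-D3(BJ)/def2-SVP in the gas phase, unless something else is named, and a barrier is counted from the complex of the two partners. The bond orders are of Wiberg's kind, in the IAO basis.

Along the path our eyes stay on two gaps, the one between C5 and C8 and the one between O2 and N1. At 25% of the stretch of the path in which the bonds change the electronic energy at B3LYP-D3(BJ)/def2-SVP in the gas phase is 17.9 kcal/mol above the complex of the two partners, with C5-C8 at 2.28 Å (bond order 0.16), O2-N1 at 2.43 Å (0.10).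

Where does the transition state lie? The transition state comes at 54% of the stretch of the path in which the bonds change. Judged by how far the bond changes have come at the transition state, 50% on average (under 40% early, over 60% late), the transition state is central; the per cent of the stretch says where it lies on the way, which is another measure.

How high does the transition state stand? The optimised saddle point carries a barrier of 28.0 kcal/mol in electronic energy above the complex of the two partners at B3LYP-D3(BJ)/def2-SVP in the gas phase. Beside it stands a barrier of 32.1 kcal/mol in electronic energy above the complex of the two partners at ωB97M-V/def2-TZVP//B3LYP-D3(BJ)/def2-SVP in the gas phase.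

Which of C5-C8 and O2-N1 has come further at the transition state? At the transition state, C5-C8 is further along than O2-N1.

And do these two bonds change together or one after the other? Along the path C5-C8 changes before O2-N1. C5-C8 is half changed at 48% of the stretch of the path in which the bonds change, and O2-N1 is half changed at 65% of that stretch. Along the path the bonds change in one stage.

On the product side of the transition state we look at the same atoms, C5 with C8 and O2 with N1. At 99% of the stretch of the path in which the bonds change the electronic energy at B3LYP-D3(BJ)/def2-SVP in the gas phase is 16.2 kcal/mol above the complex of the two partners, with C5-C8 at 1.56 Å (bond order 0.95), O2-N1 at 1.58 Å (0.83). At 99% of that stretch the path is not yet at its end: the energy there lies 2.2 kcal/mol above the minimum at the product end of the path. The calculation gives the step a reaction energy of 14.0 kcal/mol in electronic energy between the minima at the two ends of the path at B3LYP-D3(BJ)/def2-SVP in the gas phase.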